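`C[C:9](=[CH2:1])[N-:7][N+:8]#[C:2]c1ccccc1Cl`

Which bonds do you have to make and break among C1, C2, N7, N8 and C9 to read this step from left to right: `C[C:9](=[CH2:1])[N-:7][N+:8]#[C:2]c1ccccc1Cl>>C[C:9]1=[N:7][N:8]=[C:2](c2ccccc2Cl)[CH2:1]1`? As drawn, from left to right, this step is a 1,5-electrocyclisation of an N-vinyl nitrile imine.

Start on the left. What do you see there? One open-chain molecule with two formal charges side by side, minus on N7 and plus on N8. At one end of its reacting chain stands the methylene carbon C1, and at the other end stands C2. What do you see on the right? One neutral molecule built around a five-membered ring with two adjacent nitrogens, and the formal charges are gone.

Which bond is new? C2-C1 forms, and that bond closes the ring. Which bonds are gone? As drawn, none is lost outright; the remaining changes are changes of bond order. N7-C9 rises to a double bond. C9-C1 drops to a single bond. C2-N8, triple on the left, is double on the right.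

And what sits at the reacting atoms? C1 carries its two hydrogens, C9 carries a methyl group, and C2 carries a phenyl ring with a chlorine at the ortho position.

Everything here is at B3LYP-D3(BJ)/def2-SVP in the gas phase, the geometries and harmonic frequencies too; a reaction energy here is the product side's energy less the reactant side's, taken between the reactant and the product, each at its lowest located minimum; throughout this class one molecule becomes another. A correction of +1.5 kcal/mol leads from this step's reaction energy of -38.8 kcal/mol in electronic energy to -37.3 kcal/mol with zero-point energy. Zero-point energy is what vibrations hold even at absolute zero; the number of molecules stays the same, so no free motion is traded for vibration: the correction comes from vibrations that have grown stiffer or softer. Taking every class together, over 14,077 computed steps in which one molecule becomes another, none larger than 26 non-hydrogen atoms, 0.0 kcal/mol is the median correction, and from -0.9 kcal/mol to +1.8 kcal/mol lie four in five; where no class is known, nothing is added to the electronic reaction energy; keep a margin of 1.8 kcal/mol. In this one class 133 steps are counted: median correction +1.5 kcal/mol, four fifths of them between +1.2 kcal/mol and +1.7 kcal/mol; this step's own correction lies inside that range. The finer rule puts the reaction energy with zero-point energy of a further step of the class at its electronic reaction energy plus 1.5 kcal/mol, margin 0.3 kcal/mol (how far that range reaches from its median); a margin here is on the correction alone, not on the reaction energy's own accuracy. This step by the coarser rule: -38.8 kcal/mol unchanged, against -37.3 kcal/mol from the calculation, a gap of 1.5 kcal/mol, inside that rule's margin of 1.8 kcal/mol. With the class's median, -38.8 kcal/mol plus 1.5 kcal/mol, the estimate for this step, -37.3 kcal/mol, meets the computed value to the tenth; of the two the class's rule lands nearer. This step's electronic reaction energy is better taken from ωB97M-V/def2-TZVP, which on the same geometries gives -50.0 kcal/mol.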